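Question: how far along its path does the saddle point of this step lie, and where does that stand among the steps of its class?

Start at the reactant end of the path, before any bond has started to change. The reaction as drawn is `O=[N+]([O-])c1ccc([C:3]#[N+:8][CH2-:7])cc1.N#C[C:5]#[C:1]C#N>>N#C[C:5]1=[C:1](C#N)[CH2:7][N:8]=[C:3]1c1ccc([N+](=O)[O-])cc1`. The step drawn here, read from left to right, is a 1,3-dipolar cycloaddition of a nitrile ylide to an alkyne.

The left side holds two molecules. The ylide is built on a chain of three atoms, C3, N8 and C7. C3 is triply bonded to N8 and carries a phenyl ring, and that ring bears a nitro group para to C3. N8 has a formal positive charge. C7 is a methylene end: it carries two hydrogens and a formal negative charge, and it is singly bonded to N8. The two ends of the ylide therefore differ, with the aryl group on C3 and only hydrogens on C7.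

The alkyne has C5 and C1 joined by a triple bond, and each of these carbons carries one cyano group. Its two ends bear the same group, so an exchange of C5 and C1 leaves the drawn molecule unchanged.

Two bonds form, both between the two molecules. C3-C5 forms, joining the aryl-bearing end of the ylide to one cyano-bearing carbon of the alkyne. C7-C1 forms, joining the methylene end to the other cyano-bearing carbon. No pair of atoms bonded on the left comes apart.

The product holds a ring of five atoms, one nitrogen and four carbons. Going round it, the order is N8, C3, C5, C1, C7 and back to N8. C5-C1, triple in the alkyne, is drawn double in the product. The link between N8 and the aryl-bearing carbon is also drawn double, where the ylide has it triple. In the product, C3 keeps its aryl group, C5 and C1 keep their cyano groups, and C7 keeps its two hydrogens. The formal charges on N8 and C7 are gone from the drawing, and the nitro group stands unchanged on its phenyl ring.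

Counted from the complex of the two partners, the energies are electronic, at B3LYP-D3(BJ)/def2-SVP in the gas phase; how far a bond has come is measured by the share made of its change in Wiberg bond order from end to end of the path. This step's barrier is 2.3 kcal/mol and its reaction energy -84.9 kcal/mol. The saddle point in numbers: C3-C5 2.48 Å (bond order 0.18) and C7-C1 2.54 Å (bond order 0.17). On the mean the two forming bonds have come 14% of their way at the saddle point; the 46 steps of its class computed alike show a median of 16%, eight of ten between 14% and 20%: this step lies at the lower edge of that span. Cut in two at their median reaction energy, -91.5 kcal/mol, these steps part so: the more downhill half has its saddle points at a median of 16%, the other half at 17%: in this class the two halves do not part clearly; this step is of the less downhill half. From class to class: of the 87 classes computed alike, the third whose median reaction energies are the most downhill (-107.9 kcal/mol to -31.5 kcal/mol) has its classes' saddle points at a median of 27%, the middle third 39%, the third at the uphill end (-9.5 kcal/mol to +39.7 kcal/mol) 51%; this step's class, at -91.5 kcal/mol, is of the first third; for related steps textbooks know this direction, the more downhill the earlier the saddle point, as the Hammond postulate. With the geometries unchanged, a better level, ωB97M-V/def2-TZVP, gives this step a reaction energy of -95.4 kcal/mol. At ωB97M-V/def2-TZVP the median reaction energy for this step's class would be about -96 kcal/mol in place of -91.5 kcal/mol.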